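The ring of atoms in which the bonds change belongs to the step `C1CC1[C:6]([CH:8]=[CH2:5])=[CH2:9].FC[CH:2]=[O:3]>>FC[C@H:2]1[CH2:5][CH:8]=[C:6](C2CC2)[CH2:9][O:3]1`: it runs through C2, C5, C8, C6, C9 and O3 and closes back on C2. At the saddle point these six reacting atoms form a ring, and the transition state is exo. As drawn, from left to right, this step is a hetero-Diels-Alder reaction of a diene with a heterodienophile. In the diene, C6 carries the cyclopropyl group, and C5 and C9 are the two methylene ends. In the heterodienophile, C2 and O3 are the carbon and oxygen of the carbonyl group, and C2 carries the fluoromethyl group. C5-C2 forms and C9-O3 forms. C8-C6 rises to a double bond, C5-C8 and C6-C9 drop to single bonds, and C2-O3 drops to a single bond. The product `FC[C@H:2]1[CH2:5][CH:8]=[C:6](C2CC2)[CH2:9][O:3]1` holds a six-membered ring with oxygen in it, and the cyclopropyl group stays on C6.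

The saddle point and the minima on both sides were optimised at B3LYP-D3(BJ)/def2-SVP; every other level here is a single point on those geometries. How high is the barrier at each level, and how far does the number differ from one level to the next? What reaction energy does each level give? Here the level is B3LYP-D3(BJ)/def2-SVP in the gas phase, energies are told in electronic energy and a barrier is measured from the separated molecules, save where something else is named.

The shifts come one functional after another, and one basis set after another within each. Set against B3LYP-D3(BJ)/def2-SVP, B3LYP/6-31G(d)//B3LYP-D3(BJ)/def2-SVP raises the barrier, counted from the separated molecules, by 5.9 kcal/mol; both barriers are in electronic energy in the gas phase. For the second basis set with that functional, set against B3LYP-D3(BJ)/def2-SVP, B3LYP/def2-SVP//B3LYP-D3(BJ)/def2-SVP raises the barrier, counted from the separated molecules, by 6.6 kcal/mol; both barriers are in electronic energy in the gas phase. The next pair of levels carries another functional. For the first of the pair, set against B3LYP-D3(BJ)/def2-SVP, M06-2X/6-31G(d)//B3LYP-D3(BJ)/def2-SVP raises the barrier, counted from the separated molecules, by 2.5 kcal/mol; both barriers are in electronic energy in the gas phase. For the second of the pair, set against B3LYP-D3(BJ)/def2-SVP, M06-2X/6-311+G(d,p)//B3LYP-D3(BJ)/def2-SVP raises the barrier, counted from the separated molecules, by 5.5 kcal/mol; both barriers are in electronic energy in the gas phase.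

The barriers themselves stand in the same order. The geometry's own level gives a barrier of 17.8 kcal/mol in electronic energy above the separated molecules at B3LYP-D3(BJ)/def2-SVP in the gas phase. Next comes a barrier of 23.7 kcal/mol in electronic energy above the separated molecules at B3LYP/6-31G(d)//B3LYP-D3(BJ)/def2-SVP in the gas phase. The series continues with a barrier of 24.4 kcal/mol in electronic energy above the separated molecules at B3LYP/def2-SVP//B3LYP-D3(BJ)/def2-SVP in the gas phase. Then stands a barrier of 20.3 kcal/mol in electronic energy above the separated molecules at M06-2X/6-31G(d)//B3LYP-D3(BJ)/def2-SVP in the gas phase. The series closes with a barrier of 23.3 kcal/mol in electronic energy above the separated molecules at M06-2X/6-311+G(d,p)//B3LYP-D3(BJ)/def2-SVP in the gas phase.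

The reaction energies take the same order of levels. The geometry's own level yields a -31.2 kcal/mol reaction energy in electronic energy between the separate, relaxed molecules of the two sides at B3LYP-D3(BJ)/def2-SVP in the gas phase. Next comes a -26.0 kcal/mol reaction energy in electronic energy between the separate, relaxed molecules of the two sides at B3LYP/6-31G(d)//B3LYP-D3(BJ)/def2-SVP in the gas phase. The series continues with a -26.3 kcal/mol reaction energy in electronic energy between the separate, relaxed molecules of the two sides at B3LYP/def2-SVP//B3LYP-D3(BJ)/def2-SVP in the gas phase. Then stands a -37.2 kcal/mol reaction energy in electronic energy between the separate, relaxed molecules of the two sides at M06-2X/6-31G(d)//B3LYP-D3(BJ)/def2-SVP in the gas phase. The series closes with a -32.0 kcal/mol reaction energy in electronic energy between the separate, relaxed molecules of the two sides at M06-2X/6-311+G(d,p)//B3LYP-D3(BJ)/def2-SVP in the gas phase.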